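I start with what the forecaster could see: two drawn molecules, the list of bonds that change, and the question. It saw no energy, no length, no bond order. I want to walk the same road and then check each stop.

The structures come before anything else. Partner A is `C[C:2]#[N+:3][O-:7]`, which bears C2, N3 and O7, and partner B is `[CH2:8]=[CH:6]COC`, which bears C6 and C8. The whole step is `C[C:2]#[N+:3][O-:7].COC[CH:6]=[CH2:8]>>COC[C@H:6]1[O:7][N:3]=[C:2](C)[CH2:8]1`. I read it off as drawn. C2-C8 forms. O7-C6 forms. The product `COC[C@@H]1CC(C)=NO1` holds a ring of five atoms, with the methoxymethyl group on the ring carbon next to the ring oxygen.

Now the forecaster's road. The forecaster reasoned that the methyl group on the one molecule would leave it almost unchanged electronically. It thought the methoxymethyl group on the other would be close to neutral as well. Neither molecule was therefore expected to be activated, and the barrier was expected to be that of a plain pairing of this kind. The forecaster argued that a stabilised complex of the two would push the barrier counted from it upward, and it guessed accordingly. For the geometry, the forecaster expected the carbon-carbon contact to profit from the best overlap and to be the tighter one. The carbon-oxygen contact was expected to be the longer of the two, since the forecaster mistakenly judged oxygen the less nucleophilic end (in a nitrile oxide it is the more nucleophilic one) and since the carbon it attacks carries the substituent. Both distances would then stand well away from their final values. With a strong release of energy also expected, the forecaster concluded that the saddle point should come early.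

I turn to the calculation. The geometry comes up as the opening item. At the saddle point the reacting atoms form a ring of five atoms, and the vibration there has a single imaginary frequency of 423i cm-1. The optimised structure shows C2-C8 measuring 2.16 Å at the transition state. The forecast of 2.20 Å for C2-C8 is 0.04 Å longer than the calculated value and counts as a hit. The other new contact is O7-C6 measuring 2.39 Å. On this oxygen end, the forecast of 2.40 Å for O7-C6 is 0.01 Å longer than the calculated value and counts as a hit.

Next I need an energy, and a convention for it: unless something else is named, an energy here is an electronic energy at B3LYP-D3(BJ)/def2-TZVP on geometries from B3LYP-D3(BJ)/def2-SVP in the gas phase, and a barrier is counted from the complex of the two partners. The climb comes out as a 16.8 kcal/mol barrier in electronic energy above the complex of the two partners at B3LYP-D3(BJ)/def2-TZVP//B3LYP-D3(BJ)/def2-SVP in the gas phase. As to its height, the blind forecast of 14.0 kcal/mol for the barrier in electronic energy above the complex of the two partners at B3LYP-D3(BJ)/def2-TZVP//B3LYP-D3(BJ)/def2-SVP in the gas phase lies 2.8 kcal/mol under the calculated value. Beyond the saddle point lies a reaction energy of -35.5 kcal/mol in electronic energy between the minima at the two ends of the path at B3LYP-D3(BJ)/def2-TZVP//B3LYP-D3(BJ)/def2-SVP in the gas phase.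

How far have the bonds come at the top? A word on terms: by bond order is meant the Wiberg bond order in the IAO basis, by charge the IAO charge, at B3LYP-D3(BJ)/def2-SVP. In those terms, C2-C8 has covered 31% of the way to its product bond order at the transition state, and O7-C6 has covered 23% of the way to its product bond order. On average the two forming bonds stand at 27% of their change in bond order. That brings me to where the saddle point sits on the path: the blind forecast that the transition state would be early holds: the saddle point is early. For steps of this kind the more reliable ωB97M-V/def2-TZVP puts the reaction energy about 12 kcal/mol lower than B3LYP-D3(BJ)/def2-TZVP does, which would make it about -48 kcal/mol for this step.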